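Read off the drawing of `CO[C:9]1=[CH:1][C:5](=O)[C@H:8]1OC(C)(C)C>>CO/[C:9]([CH:1]=[C:5]=O)=[CH:8]\OC(C)(C)C`, a methoxy group sits on C9 and a tert-butoxy group on C8, one hydrogen sits on each of C8 and C1, and C5 carries the carbonyl oxygen.

As drawn, from left to right, this step is an electrocyclic ring opening of a cyclobutenone to a vinylketene.

What is the molecule on the left? The reactant `CO[C:9]1=[CH:1][C:5](=O)[C@H:8]1OC(C)(C)C` is a ketone whose carbonyl carbon belongs to a ring of four carbon atoms. That ring also holds one carbon-carbon double bond. C8 is its one stereocentre as drawn, and it is bonded to the carbonyl carbon C5.

What is the molecule on the right? The product `CO/C(C=C=O)=C\OC(C)(C)C` has no ring. It is an open chain of four carbon atoms, with a ketene at one end and an enol ether carbon at the other. The tert-butoxy group stands on that chain end, and the stereocentre of the reactant is gone.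

Which bonds are gone and which are new? C5-C8 breaks, and that is the one link lost. No new link joins atoms that were apart. C5-C1 rises to a double bond, and C9-C8 rises to a double bond. C1-C9 drops to a single bond.

How does the new double bond stand? The product is drawn with the methoxy and tert-butoxy groups on the same side of C9-C8.

The two reaction energies told here are taken between the reactant and the product, each at its lowest located minimum, as the product side's energy less the reactant side's; energies, geometries and harmonic frequencies alike come from B3LYP-D3(BJ)/def2-SVP, gas phase; throughout this class one molecule becomes another; 298.15 K, every species an ideal gas at 1 atm.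

This step has an electronic reaction energy of 3.6 kcal/mol; in free energy it stands at 0.4 kcal/mol: a correction of -3.2 kcal/mol.

This correction is made of -1.0 kcal/mol in zero-point energy and thermal enthalpy and -2.2 kcal/mol in the entropy term.

Over all 14,077 computed steps in which one molecule becomes another, whatever their class, none larger than 26 non-hydrogen atoms, the median of the corrections is 0.0 kcal/mol and four in five fall between -1.7 kcal/mol and +2.8 kcal/mol; without a class to go by, the estimate is the electronic reaction energy itself, give or take 2.8 kcal/mol.

The 919 steps counted for this class have their median correction at -1.8 kcal/mol, and four in five of the corrections lie between -2.7 kcal/mol and -0.9 kcal/mol; this step's own correction lies under that range.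

The class's rule gives a further step's reaction energy in free energy as its electronic reaction energy less 1.8 kcal/mol, give or take 0.9 kcal/mol (how far that range reaches from its median); the two margins come from how far the corrections scatter; the error of the level itself is in neither.

This step by the coarser rule: 3.6 kcal/mol unchanged, against 0.4 kcal/mol from the calculation, a gap of 3.2 kcal/mol, outside that rule's margin of 2.8 kcal/mol.

By the class's rule the estimate is 3.6 kcal/mol less 1.8 kcal/mol, or 1.8 kcal/mol: a gap of 1.4 kcal/mol to the computed 0.4 kcal/mol, outside that rule's margin of 0.9 kcal/mol; on this step the class's rule is the closer of the two.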